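`c1ccc(C[C@H:9]2[CH:8]=[CH:5][CH2:7]2)cc1>>c1ccc(C/[CH:9]=[CH:8]/[CH:5]=[CH2:7])cc1` and `Clc1ccccc1[C@H:9]1[CH:8]=[CH:5][CH2:7]1>>Clc1ccccc1/[CH:9]=[CH:8]/[CH:5]=[CH2:7]`.

The two reactions drawn here belong to one class: read from left to right, each is an electrocyclic ring opening of a cyclobutene.

One change separates the two: the group on C9. The benzyl member carries a benzyl group there, a methylene carbon bonded to C9 with a phenyl ring on that carbon. The 2-chlorophenyl member carries a 2-chlorophenyl group there, its ring bonded directly to C9, with the chlorine on the ring carbon next to the attachment point. Each reactant is a cyclobutene: a four-membered ring of C9, C8, C5 and C7, with a double bond between C8 and C5, a methylene at C7, and C9 as a stereocentre bearing one hydrogen. The bond changes are the same in both members. C9-C7 breaks, which opens the ring. C8-C5 drops to a single bond. C9-C8 rises to a double bond, and C5-C7 rises to a double bond. C9 is an atom that loses a bond, and the changed group sits directly on it. Each product is an open-chain conjugated diene running C9, C8, C5, C7, with a terminal methylene at C7, the C9-C8 double bond drawn trans, and the group still on C9.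

No lower barrier is named where the two lie within 1.0 kcal/mol; all barriers here come from one level, B3LYP-D3(BJ)/def2-SVP, in the gas phase; the two barriers have the same kind of zero: the reactant at its lowest located minimum; one set of geometries, from B3LYP-D3(BJ)/def2-SVP, serves both kinds of energy, and the harmonic frequencies come from there too; 298.15 K and 1 atm, ideal gas, are the conditions of the free energies.

In electronic energy the calculation gives 33.4 kcal/mol for the benzyl member and 28.0 kcal/mol for the 2-chlorophenyl member; the gap is 5.4 kcal/mol, and the lower barrier is the 2-chlorophenyl member's.

For the benzyl member the barrier in free energy is 31.1 kcal/mol, for the 2-chlorophenyl member it is 26.4 kcal/mol, a gap of 4.7 kcal/mol with the 2-chlorophenyl member as the lower.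

With the change of the kind of energy the benzyl member's barrier moves by -2.3 kcal/mol and the 2-chlorophenyl member's by -1.6 kcal/mol; the gap between the two, counted as the 2-chlorophenyl member's barrier less the benzyl member's, changes from -5.4 kcal/mol to -4.7 kcal/mol, by 0.7 kcal/mol.

Taking the counted pairs of the class together, 177 pairs of 120 reactions, the sizes of the moves have these medians: 1.7 kcal/mol for a barrier, 0.4 kcal/mol for a gap; for eight of ten gaps the move is 0.7 kcal/mol or less; of the 110 pairs with a called gap in electronic energy the order is the same in free energy for 100, the other way round for none and too close to call for 10; this pair is among those counted.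

As for a further pair of this class, the gap in electronic energy carries over to free energy as it is, within 0.7 kcal/mol in eight cases of ten; against a gap's 0.4 kcal/mol, a barrier's own median move is 1.7 kcal/mol: twice as much or more; what is counted is what the change of the kind of energy does to a pair's gap, not the error of the harmonic treatment.

With 0.7 kcal/mol, the move of this pair's gap lies within the allowance of 0.7 kcal/mol; the 2-chlorophenyl member has the lower barrier in electronic energy and in free energy alike: the order holds.

How often such an estimate holds was counted on some computed cases of the class; for further cases it may hold less often.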